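How high is the barrier of the step below, and how does that number depend on its starting point, its level of theory and its medium?

The reaction `CCC/[C:8](C)=[S+:1]/[O-:6].c1coc(C[C:3]#[CH:4])n1>>CCC[C@@:8]1(C)[S:1][O:6][C:3](Cc2ncco2)=[CH:4]1` puts a propyl and a methyl group on C8, which is doubly bonded to S1, and S1 bears O6. C4 is the terminal alkyne carbon with its hydrogen, and C3 carries a methylene joined to the oxazole ring. As drawn, from left to right, this step is a 1,3-dipolar cycloaddition of a sulfine (a thiocarbonyl oxide) to an alkyne. C8-C4 and O6-C3 form, and a five-membered ring closes through S1. C8-S1 drops to a single bond, and C4-C3 drops to a double bond.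

The forecaster reasoned that a dialkyl sulfine should be only moderately reactive and that an unactivated alkyne should be sluggish. It expected the loss of alkyne linearity and the quaternisation at C8 to add to the barrier. The forecaster reasoned that exchanging the alkyne pi bond and the weak carbon-sulfur pi bond for two new sigma bonds should be strongly exothermic. It expected the weak sulfur-oxygen bond and the quaternary centre of the product to give some of that back.

What follows is electronic energy at ωB97M-V/def2-TZVP on geometries from B3LYP-D3(BJ)/def2-SVP in the gas phase wherever nothing else is named, with each barrier counted from the separated molecules. How high, then, is the saddle point? The calculation gives a 22.8 kcal/mol barrier in electronic energy above the separated molecules at ωB97M-V/def2-TZVP//B3LYP-D3(BJ)/def2-SVP in the gas phase. The blind forecast of 22.0 kcal/mol for the barrier in electronic energy above the separated molecules at ωB97M-V/def2-TZVP//B3LYP-D3(BJ)/def2-SVP in the gas phase lies 0.8 kcal/mol under the calculated value and counts as a hit.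

The two partners can also be counted from the minimum they form on approach. That starting point yields a 27.9 kcal/mol barrier in electronic energy above the complex of the two partners at ωB97M-V/def2-TZVP//B3LYP-D3(BJ)/def2-SVP in the gas phase.

Next comes the level of theory, on unchanged geometries. With the saddle point and the minima on both sides kept as optimised at B3LYP-D3(BJ)/def2-SVP, the barrier in electronic energy above the separated molecules in the gas phase comes to 12.9 kcal/mol at B3LYP-D3(BJ)/def2-SVP, 18.2 kcal/mol at M06-2X/6-311+G(d,p), 20.3 kcal/mol at PBE0-D3(BJ)/def2-TZVP, 21.0 kcal/mol at ωB97X-D/6-311+G(d,p) and 22.8 kcal/mol at ωB97M-V/def2-TZVP. Step by step, in electronic energy in the gas phase, the change from B3LYP-D3(BJ)/def2-SVP to M06-2X/6-311+G(d,p)//B3LYP-D3(BJ)/def2-SVP raises the barrier, counted from the separated molecules, by 5.3 kcal/mol. Likewise, in electronic energy in the gas phase, the change from B3LYP-D3(BJ)/def2-SVP to PBE0-D3(BJ)/def2-TZVP//B3LYP-D3(BJ)/def2-SVP raises the barrier, counted from the separated molecules, by 7.4 kcal/mol. Finally, in electronic energy in the gas phase, the change from B3LYP-D3(BJ)/def2-SVP to ωB97X-D/6-311+G(d,p)//B3LYP-D3(BJ)/def2-SVP raises the barrier, counted from the separated molecules, by 8.1 kcal/mol.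

Continuum solvent models come last. For acetonitrile, going from the gas phase to a conductor-like polarizable continuum model of acetonitrile at B3LYP-D3(BJ)/def2-SVP, in electronic energy, raises the barrier, counted from the separated molecules, by 3.2 kcal/mol, and going from the gas phase to the SMD (solvation model based on density) continuum model of acetonitrile at B3LYP-D3(BJ)/def2-SVP, in electronic energy, raises the barrier, counted from the separated molecules, by 2.8 kcal/mol. For toluene, going from the gas phase to a conductor-like polarizable continuum model of toluene at B3LYP-D3(BJ)/def2-SVP, in electronic energy, raises the barrier, counted from the separated molecules, by 1.8 kcal/mol, and going from the gas phase to the SMD (solvation model based on density) continuum model of toluene at B3LYP-D3(BJ)/def2-SVP, in electronic energy, raises the barrier, counted from the separated molecules, by 1.9 kcal/mol.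

The step leads to the five-membered ring of the product. The path ends with a reaction energy of -45.1 kcal/mol in electronic energy between the minima at the two ends of the path at ωB97M-V/def2-TZVP//B3LYP-D3(BJ)/def2-SVP in the gas phase. The same path carries a reaction energy of -51.6 kcal/mol in electronic energy between the minima at the two ends of the path at B3LYP-D3(BJ)/def2-SVP in the gas phase. The two sides show a reaction energy of -51.0 kcal/mol in electronic energy between the separate, relaxed molecules of the two sides at ωB97M-V/def2-TZVP//B3LYP-D3(BJ)/def2-SVP in the gas phase. The blind forecast of -40.0 kcal/mol for the reaction energy in electronic energy between the separate, relaxed molecules of the two sides at ωB97M-V/def2-TZVP//B3LYP-D3(BJ)/def2-SVP in the gas phase lies 11.0 kcal/mol over the calculated value.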